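Which bonds have to be made and broken in `CO/[CH:5]=[CH:9]/COC/[CH:6]=[CH:1]/[CH:2]=[CH:7]/C>>CO[C@H:5]1[C@H:7](C)[CH:2]=[CH:1][C@@H:6]2COC[C@@H:9]21`? Two bonds form, C7-C5 and C6-C9. C5-C9, C7-C2 and C1-C6 each drop to a single bond, and C2-C1 rises to a double bond. Read from the drawing, the product has a six-membered carbon ring fused to a five-membered ring that holds the oxygen, with the methoxy group on C5 and the methyl group on C7. As drawn, from left to right, this step is an intramolecular Diels-Alder reaction. At the saddle point the ring fusion is cis.

A sceptic asks next: whose barrier? A barrier is always a barrier at some level, so what has to be known is which level, and how far the number differs from one level to another. The saddle point and the minima on both sides were optimised at B3LYP-D3(BJ)/def2-SVP, and every other level here is a single point on those structures. The level is B3LYP-D3(BJ)/def2-SVP in the gas phase, the energies are given in electronic energy and a barrier is counted from the reactant at its lowest located minimum, unless something else is named.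

What does each of the other levels do to the barrier? Take the level that keeps the basis set: in electronic energy in the gas phase, the change from B3LYP-D3(BJ)/def2-SVP to B3LYP/def2-SVP//B3LYP-D3(BJ)/def2-SVP raises the barrier, counted from the reactant at its lowest located minimum, by 8.5 kcal/mol. Now change the basis set as well: in electronic energy in the gas phase, the change from B3LYP-D3(BJ)/def2-SVP to B3LYP/6-31G(d)//B3LYP-D3(BJ)/def2-SVP raises the barrier, counted from the reactant at its lowest located minimum, by 7.8 kcal/mol. Then change the functional on that basis set: in electronic energy in the gas phase, the change from B3LYP-D3(BJ)/def2-SVP to M06-2X/6-31G(d)//B3LYP-D3(BJ)/def2-SVP raises the barrier, counted from the reactant at its lowest located minimum, by 1.8 kcal/mol.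

A shift still leaves open where the barrier itself stands. How high is it at each level? The step starts from a barrier of 27.2 kcal/mol in electronic energy above the reactant at its lowest located minimum at B3LYP-D3(BJ)/def2-SVP in the gas phase. In the same order, the calculation next has a barrier of 35.7 kcal/mol in electronic energy above the reactant at its lowest located minimum at B3LYP/def2-SVP//B3LYP-D3(BJ)/def2-SVP in the gas phase. The other basis set brings a barrier of 35.0 kcal/mol in electronic energy above the reactant at its lowest located minimum at B3LYP/6-31G(d)//B3LYP-D3(BJ)/def2-SVP in the gas phase. The remaining functional brings a barrier of 29.0 kcal/mol in electronic energy above the reactant at its lowest located minimum at M06-2X/6-31G(d)//B3LYP-D3(BJ)/def2-SVP in the gas phase.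

And what separates the two ends of the path, the open-chain reactant and the bicyclic product? The optimised structures have a reaction energy that comes to -29.8 kcal/mol in electronic energy between the reactant and the product, each at its lowest located minimum at B3LYP-D3(BJ)/def2-SVP in the gas phase. The single point that keeps the basis set has a reaction energy that comes to -22.5 kcal/mol in electronic energy between the reactant and the product, each at its lowest located minimum at B3LYP/def2-SVP//B3LYP-D3(BJ)/def2-SVP in the gas phase. With the other basis set the calculation arrives at a reaction energy that comes to -23.4 kcal/mol in electronic energy between the reactant and the product, each at its lowest located minimum at B3LYP/6-31G(d)//B3LYP-D3(BJ)/def2-SVP in the gas phase. The remaining functional closes the set with a reaction energy that comes to -36.7 kcal/mol in electronic energy between the reactant and the product, each at its lowest located minimum at M06-2X/6-31G(d)//B3LYP-D3(BJ)/def2-SVP in the gas phase.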